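Let us start with what stands on the board, `C[C:7](C)=[C:6](N)/[N:2]=[CH:8]/C`. C7 carries two methyl groups and is doubly bonded to C6. C6 bears an amino group and is singly bonded to N2. N2 is doubly bonded to C8, and C8 carries one methyl group and one hydrogen. We have a chain of four atoms, C7, C6, N2, C8, with a double bond at each end and a single bond in the middle.

Now the product, `C[C:7]1(C)[C:6](N)=[N:2][CH:8]1C`. The two ends of the chain are joined, so a ring closes. C7-C8 forms. C6-C7 drops to a single bond. C6-N2 rises to a double bond. C8-N2 drops to a single bond. The amino group stays on C6 and now stands on the carbon of the new carbon-nitrogen double bond; C7 keeps its two methyl groups and becomes a carbon with four carbon neighbours. At the saddle point the reacting atoms form a ring of four atoms.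

What do we want to know? How high is the climb to that saddle point, and where does the product lie against the open chain? And then the question for today: how far does the answer depend on the level at which we ask it? The saddle point and the minima on both sides of it were optimised once, at B3LYP-D3(BJ)/def2-SVP, and every other level is a single point on those structures.

Before any energy goes on the board, our convention: energies are given in electronic energy at B3LYP-D3(BJ)/def2-SVP in the gas phase, unless something else is named, and a barrier is counted from the minimum at the reactant end of the path. At the geometry's own level we write down a barrier in electronic energy above the minimum at the reactant end of the path at B3LYP-D3(BJ)/def2-SVP in the gas phase that comes to 32.2 kcal/mol. For the product end the calculation gives a -1.6 kcal/mol reaction energy in electronic energy between the minima at the two ends of the path at B3LYP-D3(BJ)/def2-SVP in the gas phase.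

We begin the tour with the nearest name, and there we find a barrier in electronic energy above the minimum at the reactant end of the path at B3LYP/def2-SVP//B3LYP-D3(BJ)/def2-SVP in the gas phase that comes to 33.1 kcal/mol. As for the shift, set against B3LYP-D3(BJ)/def2-SVP, B3LYP/def2-SVP//B3LYP-D3(BJ)/def2-SVP moves the barrier, counted from the minimum at the reactant end of the path, by 0.9 kcal/mol, which counts as about the same, both in electronic energy in the gas phase. The product end comes with a -0.7 kcal/mol reaction energy in electronic energy between the minima at the two ends of the path at B3LYP/def2-SVP//B3LYP-D3(BJ)/def2-SVP in the gas phase.

Next on our board stands a barrier in electronic energy above the minimum at the reactant end of the path at M06-2X/def2-TZVP//B3LYP-D3(BJ)/def2-SVP in the gas phase that comes to 34.4 kcal/mol. Set against B3LYP-D3(BJ)/def2-SVP, M06-2X/def2-TZVP//B3LYP-D3(BJ)/def2-SVP raises the barrier, counted from the minimum at the reactant end of the path, by 2.3 kcal/mol, both in electronic energy in the gas phase. Beside it we note a -3.2 kcal/mol reaction energy in electronic energy between the minima at the two ends of the path at M06-2X/def2-TZVP//B3LYP-D3(BJ)/def2-SVP in the gas phase.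

The remaining entry is a barrier in electronic energy above the minimum at the reactant end of the path at ωB97M-V/def2-TZVP//B3LYP-D3(BJ)/def2-SVP in the gas phase that comes to 32.8 kcal/mol. Its product end shows a -5.5 kcal/mol reaction energy in electronic energy between the minima at the two ends of the path at ωB97M-V/def2-TZVP//B3LYP-D3(BJ)/def2-SVP in the gas phase. Set against B3LYP-D3(BJ)/def2-SVP, ωB97M-V/def2-TZVP//B3LYP-D3(BJ)/def2-SVP moves the barrier, counted from the minimum at the reactant end of the path, by 0.7 kcal/mol, which counts as about the same, both in electronic energy in the gas phase.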